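I start at the reactant end and read the drawing. The whole step is `C[Si](C)(C)C[N:6]=[N+:3]=[N-:4].FC(F)(F)[C:1]#[N:5]>>C[Si](C)(C)C[n:6]1[n:3][n:4][n:5][c:1]1C(F)(F)F`. On the left I have two molecules. The azide carries a chain of three nitrogens: N6, N3 and N4. N6 is bound to a methylene carbon, and that carbon carries a trimethylsilyl group. N3 bears a formal plus charge and N4 a formal minus charge. The other molecule is a nitrile. C1 is triply bonded to N5, and C1 also carries the trifluoromethyl group.

Now the right side. The product holds a five-membered ring. Going round it, I meet N6, N3, N4, N5 and C1. The methylene carbon stays on N6, and the trifluoromethyl group stays on C1. The two ends of the azide chain must meet the two ends of the triple bond. N6 joins C1, and N4 joins N5. Two bonds form: N6-C1 and N4-N5. N3 is the middle atom of the chain and gets no new partner.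

The step drawn here, read from left to right, is a 1,3-dipolar cycloaddition of an organic azide to a nitrile.

I commit to that reading and set my terms. The level is B3LYP-D3(BJ)/def2-SVP in the gas phase and the energies are given in electronic energy, unless something else is named; a barrier is counted from the complex of the two partners. The bond orders are of Wiberg's kind, in the IAO basis. The path has a single stage. I now walk the path from the reactant end.

Where does the transition state lie? The transition state lies at 42% of the stretch of the path in which the bonds change. How far have the bond changes come there? Judged by how far the bond changes have come at the transition state, 27% on average (under 40% early, over 60% late), the transition state is early; the per cent of the stretch says where it lies on the way, which is another measure.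

Now I look at the two pairs of atoms that must join, N6 with C1 and N4 with N5. 42% into the stretch of the path in which the bonds change, the electronic energy at B3LYP-D3(BJ)/def2-SVP in the gas phase stands at 17.4 kcal/mol above the complex of the two partners; N6-C1 is 1.89 Å long (bond order 0.41), N4-N5 is 2.24 Å long (0.28). How high is the barrier? For the climb I write down a barrier of 17.4 kcal/mol in electronic energy above the complex of the two partners at B3LYP-D3(BJ)/def2-SVP in the gas phase. Beside it I write a barrier of 20.4 kcal/mol in electronic energy above the complex of the two partners at ωB97M-V/def2-TZVP//B3LYP-D3(BJ)/def2-SVP in the gas phase.

I check N6-C1 and N4-N5 once more. 76% into the stretch of the path in which the bonds change, the electronic energy at B3LYP-D3(BJ)/def2-SVP in the gas phase stands at 2.7 kcal/mol below the complex of the two partners; N6-C1 is 1.49 Å long (bond order 0.99), N4-N5 is 1.82 Å long (0.83). The point at 76% of that stretch is not the path's end: its energy stands 33.1 kcal/mol above the minimum at the product end of the path. The calculation gives a reaction energy of -35.8 kcal/mol in electronic energy between the minima at the two ends of the path at B3LYP-D3(BJ)/def2-SVP in the gas phase.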